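`CNC(C)[CH:2]=[O:6].[H][H]`

I start with the drawing. C2 is the carbonyl carbon. It carries one hydrogen, a double bond to O6, and one carbon neighbour. That neighbour bears a methyl group and a secondary amino group, and the nitrogen of that group holds a methyl group of its own. O6 has no other partner than C2. The second molecule is dihydrogen, Ha bonded to Hb. The reaction as drawn: `CNC(C)[CH:2]=[O:6].[H][H]>>CNC(C)[CH2:2][OH:6]`.

Now I read the changes off the two sides. C2-Hb forms. O6-Ha forms. Ha-Hb breaks. C2-O6 drops to a single bond. That makes two new bonds and one broken bond. On the right, O6 belongs to a hydroxyl group and C2 holds two hydrogens. The amino group and both methyl groups stand the same on both sides. The reacting atoms are C2, O6, Hb and Ha. At the transition state they form a ring of four atoms.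

Before any number, I set out a blind forecast made from the structures alone. The forecaster reasoned that the filled bond of dihydrogen would interact poorly with the carbonyl pi system. It assumed that the saturated link would pass on only weak donation from the neighbouring groups. The forecaster judged that the nitrogen would be badly placed to relay a proton. It concluded that the barrier should be close to the intrinsic value for dihydrogen on such a carbonyl. Then the forecaster pictured an uneven motion within one transition state. The forecaster reasoned that the electronegative oxygen would polarize the dihydrogen. It pictured Ha as a proton-like fragment and Hb as a hydride-like fragment. It expected O6-Ha to change ahead of Ha-Hb. It reasoned that Ha-Hb would be stretched and the new bonds only partly formed at the saddle point. It judged that the transition state should be central. The forecaster expected no intermediate, and it concluded that the path would run in one stage.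

I keep those claims open and turn to the calculation. I need the conventions now. What follows is electronic energy at B3LYP-D3(BJ)/def2-SVP in the gas phase wherever nothing else is named, with each barrier counted from the complex of the two partners. The bond orders are of Wiberg's kind, in the IAO basis.

I walk the path from the reactant end. There are three things to read at each stop: the distance from Hb to C2, the distance from Ha to O6, and the length of Ha-Hb. 9% into the stretch of the path in which the bonds change, the electronic energy at B3LYP-D3(BJ)/def2-SVP in the gas phase stands at 33.4 kcal/mol above the complex of the two partners; C2-Hb is 1.84 Å long (bond order 0.04), O6-Ha is 1.81 Å long (0.00), Ha-Hb is 0.76 Å long (0.81).

Next I go to the top of the climb. How high is it? The climb comes out as a barrier of 67.3 kcal/mol in electronic energy above the complex of the two partners at B3LYP-D3(BJ)/def2-SVP in the gas phase. Beside it stands a barrier of 67.9 kcal/mol in electronic energy above the complex of the two partners at ωB97M-V/def2-TZVP//B3LYP-D3(BJ)/def2-SVP in the gas phase. The blind forecast of 72.0 kcal/mol for the barrier in electronic energy above the complex of the two partners at B3LYP-D3(BJ)/def2-SVP in the gas phase lies 4.7 kcal/mol over the calculated value.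

Where on the stretch does the top lie? The transition state comes at 54% of the stretch of the path in which the bonds change. On its place, the blind forecast that the transition state would be central holds: judged by how far the bond changes have come, the transition state is central.

The form of the path comes next. The forecast that the path would run in one stage holds: the path runs in one stage.

Now the bonds. Do they change together or one after the other? I read the midpoint of each bond in turn. Ha-Hb is half changed at 40% of the stretch of the path in which the bonds change; C2-Hb is half changed at 60% of that stretch; O6-Ha is half changed at 69% of that stretch. At the saddle point I set the breaking bond beside each new one. At the transition state, Ha-Hb is further along than C2-Hb, and Ha-Hb is further along than O6-Ha at the transition state. For the sequence, the blind forecast that O6-Ha would change before Ha-Hb along the path has the numbers leaning against it: they put Ha-Hb ahead, though not by enough on every measure for a firm call.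

I walk on past the top and read the same three distances once more. 96% into the stretch of the path in which the bonds change, the electronic energy at B3LYP-D3(BJ)/def2-SVP in the gas phase stands at 19.1 kcal/mol above the complex of the two partners; C2-Hb is 1.25 Å long (bond order 0.89), O6-Ha is 1.00 Å long (0.76), Ha-Hb is 1.46 Å long (0.01). At 96% of that stretch the path is not yet at its end: the energy there lies 39.5 kcal/mol above the minimum at the product end of the path. The step has a -20.4 kcal/mol reaction energy in electronic energy between the minima at the two ends of the path at B3LYP-D3(BJ)/def2-SVP in the gas phase.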